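Here is the drawing: `C[C@@:5]1(C(F)(F)F)[CH2:1][O:3][C:2]1=O>>C[C:5](C(F)(F)F)=[C:2]=O.[CH2:1]=[O:3]`. A methyl group and a trifluoromethyl group sit on C5, next door C2 carries the carbonyl oxygen, and C1 is a methylene carbon. As drawn, from left to right, this step is a [2+2] cycloreversion of a beta-lactone to a ketene and a carbonyl compound. The left side is a single molecule, a four-membered cyclic ester. The right side has two molecules: the ketene `C[C:5](=[C:2]=O)C(F)(F)F` and formaldehyde `[CH2:1]=[O:3]`. Two bonds on opposite edges of the ring have to go. C5-C1 breaks, which cuts the carbon-carbon link between the quaternary carbon and the methylene. O3-C2 breaks, which is the single bond of the ester between the ring oxygen and the carbonyl carbon. No pair of atoms is newly joined on the product side, and the new double bonds lie between atoms that were already neighbours. C5-C2 rises to a double bond, and C2 ends as the central carbon of the ketene. C1-O3 rises to a double bond, and these two atoms make up formaldehyde. The two oxygens end in different molecules: O3 in formaldehyde, the carbonyl oxygen of C2 in the ketene. C5 is a stereocentre in the lactone, and in the ketene it is none. A single level serves throughout, B3LYP-D3(BJ)/def2-SVP in the gas phase, for geometries and harmonic frequencies too; for both reaction energies the reactant side's energy is taken off the product side's: a difference between the separate, relaxed molecules of the two sides; the class is one in which one molecule becomes two; 298.15 K, every species an ideal gas at 1 atm. The electronic reaction energy of this step, 37.5 kcal/mol, becomes 19.6 kcal/mol in free energy: the correction amounts to -17.9 kcal/mol. One molecule ends as two, so vibration has turned into free motion: the entropy term alone comes to -14.2 kcal/mol; the remaining -3.7 kcal/mol of the correction comes from zero-point energy and thermal enthalpy. Whatever the class, over 8,144 computed steps in which one molecule becomes two, the largest with 24 non-hydrogen atoms, the corrections have their median at -15.1 kcal/mol; -17.1 kcal/mol to -13.3 kcal/mol holds four in five; a step of an unknown class can go by this: take 15.1 kcal/mol off its electronic reaction energy, give or take 2.0 kcal/mol. That margin comes from the steps counted, most of which lose a small molecule, and does not hold for every class: many steps that split a molecule take off about 18 kcal/mol. For the 167 steps counted in this class alone the correction has a median of -17.5 kcal/mol and spans -18.4 kcal/mol to -16.9 kcal/mol in four cases of five; this step lies inside that range. The class's rule gives a further step's reaction energy in free energy as its electronic reaction energy less 17.5 kcal/mol, give or take 0.9 kcal/mol, that range's farthest reach from its median; both margins are on the correction between the two kinds of energy, neither on the level's own error. This step by the coarser rule: 22.4 kcal/mol, against 19.6 kcal/mol from the calculation, a gap of 2.8 kcal/mol, outside that rule's margin of 2.0 kcal/mol. By the class's median, 37.5 kcal/mol less 17.5 kcal/mol, the estimate for this step is 20.0 kcal/mol: a gap of 0.4 kcal/mol to the computed 19.6 kcal/mol, inside the class's margin of 0.9 kcal/mol; on this step the class's rule is the closer of the two.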